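Start with what sits on the reacting atoms, and read it off the drawing with me. In `C[c:6]1[n:5][n:2][cH:9][n:3][n:4]1` you find a methyl group on C6, and C9 carries only a hydrogen. Each of these two carbons has ring nitrogens as neighbours: C6 sits between N4 and N5, C9 between N2 and N3. In `N#C/[CH:11]=[CH:10]/C(F)(F)F` the cyano group stands on C11 and the trifluoromethyl group on C10, and these two carbons share the double bond. Put the partners together and you have `C[c:6]1[n:5][n:2][cH:9][n:3][n:4]1.N#C/[CH:11]=[CH:10]/C(F)(F)F>>C[C@@:6]12[N:5]=[N:2][C@@H:9]([N:3]=[N:4]1)[C@H:11](C#N)[C@H:10]2C(F)(F)F`. As drawn, from left to right, this step is a Diels-Alder reaction of an azine with an alkene or allene.

What must change? C6-C10 forms and C9-C11 forms, so two new bonds bridge the ring. C10-C11 drops to a single bond. N5-N2 rises to a double bond, and N4-N3 rises to a double bond as well.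

What could you foresee from the drawing alone? The forecaster reasoned that the two groups on the alkene would make it a poor match for the ring. It expected the methyl group to help that match only slightly. The forecaster concluded that the poor match would push the barrier up, though a concerted path and exothermic bond formation should keep it in check. The forecaster expected C9-C11 to form ahead of C6-C10 because C9 would be the open end and the cyano group could ease any charge imbalance. It reasoned that both bonds would form in a single event, so the path should run in one stage through one transition state. It judged that exothermic bond formation would place that transition state at a central position.

Now to the calculation: unless the sentence names something else, read every energy as electronic energy at B3LYP-D3(BJ)/def2-SVP in the gas phase and every barrier as measured from the complex of the two partners. By bond order is meant the Wiberg bond order in the IAO basis.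

Watch C6-C10 and C9-C11 on the path: once 2% of the stretch of the path in which the bonds change lies behind, the electronic energy at B3LYP-D3(BJ)/def2-SVP in the gas phase has come to 11.8 kcal/mol above the complex of the two partners; C6-C10 measures 2.66 Å (bond order 0.05), C9-C11 measures 2.65 Å (0.05). Stay with the same pair, C6-C10 and C9-C11: once 51% of that stretch lies behind, the energy has come to 23.8 kcal/mol; C6-C10 measures 2.20 Å (bond order 0.33), C9-C11 measures 2.17 Å (0.32).

Where does the transition state lie? The transition state comes at 55% of the stretch of the path in which the bonds change. The blind forecast that the transition state would be central holds: early or late is judged here by the bond orders: on average the two forming bonds have come 41% of their way at the transition state (early under 40%, late over 60%), which makes it central; the place on the way, in per cent of the stretch, is a second measure.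

Do the two bonds change one after the other, or in step? The blind forecast that C9-C11 would change before C6-C10 along the path does not hold: along the path C6-C10 and C9-C11 change together. C6-C10 and C9-C11 are about equally far along at the transition state. On the shape of the whole path, the blind forecast that the path would run in one stage holds: the path has a single stage.

How high is the top? The calculation gives a barrier of 26.4 kcal/mol above the complex of the two partners, in electronic energy at ωB97M-V/def2-TZVP//B3LYP-D3(BJ)/def2-SVP in the gas phase. Beside it stands a barrier of 24.0 kcal/mol above the complex of the two partners, in electronic energy at B3LYP-D3(BJ)/def2-SVP in the gas phase. The blind forecast of 18.0 kcal/mol for the barrier in electronic energy above the complex of the two partners at B3LYP-D3(BJ)/def2-SVP in the gas phase turned out 6.0 kcal/mol too low.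

Looking onward, at 51% of the stretch of the path in which the bonds change, the path is not yet at its end: the energy there lies 33.5 kcal/mol above the minimum at the product end of the path. Finally you have a -9.7 kcal/mol reaction energy between the minima at the two ends of the path, in electronic energy at B3LYP-D3(BJ)/def2-SVP in the gas phase. B3LYP-D3(BJ)/def2-SVP puts this step's reaction energy too high: on the same geometries ωB97M-V/def2-TZVP gives -15.7 kcal/mol.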